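The question is what changes in the step `Fc1ccccc1[C:8](=[O:4])[SiH3:9]>>Fc1ccccc1[C:8][O:4][SiH3:9]` and what the calculation gives for it. The bond Si9-O4 has to be made and the bond Si9-C8 has to be broken. The step drawn here, read from left to right, is a 1,2-shift of silicon from carbon to oxygen in an acylsilane. The reactant, `[O:4]=[C:8]([SiH3:9])c1ccccc1F`, has C8 as a carbonyl carbon, joined by a double bond to O4, by a single bond to Si9 and by a single bond to a benzene ring. That ring carries a fluorine atom on the ring carbon next to the one bonded to C8. Si9 bears three hydrogens, and in the reactant this silyl group stands on carbon. The product, `Fc1ccccc1[C:8][O:4][SiH3:9]`, is a silyloxy carbene: C8 is drawn with two bonds only, one to the ring and one to O4, and it carries no hydrogen. O4 has two single bonds, one to C8 and one to Si9, and Si9 bears its three hydrogens beside the new bond. C8-O4 drops to a single bond. Counted by neighbours other than hydrogen, C8 has three in the reactant and two in the product, and O4 has one in the reactant and two in the product. The geometries come from B3LYP-D3(BJ)/def2-SVP and stay the same at both levels; electronic energies in the gas phase are used throughout; by reaction energy is meant the difference between the reactant and the product, each at its lowest located minimum. For this step the calculation gives a reaction energy of 34.7 kcal/mol at B3LYP-D3(BJ)/def2-SVP and of 30.4 kcal/mol at B3LYP-D3(BJ)/def2-TZVP: a shift of -4.3 kcal/mol. Among the 105 steps counted for this class, the same change of level shifts the reaction energy by -3.7 kcal/mol in the median, by -4.2 kcal/mol to -3.3 kcal/mol in eight of ten; this step is among those counted and lies under that span. With a further step of this class in hand, the class's rule gives that step's reaction energy at B3LYP-D3(BJ)/def2-TZVP as the one at B3LYP-D3(BJ)/def2-SVP less 3.7 kcal/mol, allowing 0.5 kcal/mol (how far that span reaches from its median); the margin is on the shift between the two levels alone, not on how accurate either level is. This step by the rule: 34.7 kcal/mol less 3.7 kcal/mol comes to 31.0 kcal/mol; the value computed at B3LYP-D3(BJ)/def2-TZVP is 30.4 kcal/mol, a gap of 0.6 kcal/mol, outside the margin.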